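What came to the forecaster's mind first on seeing `[C@H]1(NC(=O)C)[C@H]([N:8]2CCCCCC2)C=C(C[C@@H]1N)C(=O)O.C=C[CH2:7][Br:4]>>[CH2:7]([N+:8]1(CCCCCC1)[C@@H]1C=C(C(=O)O)C[C@H](N)[C@H]1NC(C)=O)C=C.[Br-:4]`? The forecaster thought of charge. The change drawn is a substitution of halide by a tertiary amine.

The forecaster reasoned that two neutral molecules would give an ammonium cation and a bromide anion. It argued that the transition state would have to pay for this separation of charge, with nothing around the molecules to ease it.

What should pull the barrier down? The forecaster expected the vinyl group beside C7 to help, and it judged bromide a good leaving group. It also pictured the amide hydrogen reaching toward the departing bromine and paying back part of that charge cost.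

What should push the barrier up? The forecaster thought that the ring nitrogen N8 would have trouble reaching C7, and it assumed a further cost for bringing two species together. From these opposing effects the forecaster inferred one value for the barrier.

Now you need the geometry, and here too you can follow the argument. The forecaster expected a stretched C7-Br4 bond at the saddle point. For N8-C7 it reasoned that the trouble of approach should keep the distance from being any shorter, and it argued that a late transition state should keep the distance from being much longer.

Now turn to the calculation. The neural network potential OrbMol v2 supplied both energies and geometries. For the numbers that follow, energies are gas-phase free energy (1 atm, 298 K, low modes treated after Grimme), measured from the separated molecules, unless said otherwise.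

How high is the climb? The calculation arrives at a barrier that comes to 34.6 kcal/mol. The blind guess of 26.0 kcal/mol for the barrier came out 8.6 kcal/mol too low. The path was followed from one starting conformer.

What does the saddle point look like? GFN2-xTB provided both the charges and the Wiberg bond orders. The computed structure shows a C7-Br4 bond order of 0.44 at the saddle, beside an N8-C7 bond order of 0.34.

Now you can go through the distances, one bond at a time. Take the bond that breaks. The reactant shows C7-Br4 of length 1.96 Å at the start of the path, and the saddle point has C7-Br4 of length 2.58 Å at the saddle. The forecast of 2.50 Å for C7-Br4 ended up 0.08 Å too short.

And the bond that forms? The product shows N8-C7 measuring 1.52 Å at the end of the path, and the saddle point has an N8-C7 distance of 2.02 Å in the transition structure. The forecast of 2.10 Å for N8-C7 turned out 0.08 Å too long. The potential approximates ωB97M-V with def2-TZVPD.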